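In `CC(=O)[N-:7]/[N+:1](C)=[N:8]/C.C=CC[CH:5]=[CH2:4]>>C=CC[C@@H:5]1[N:7](C(C)=O)[N:1](C)[N:8](C)[CH2:4]1`, the azimine carries an acetyl group on N7, a methyl group on the central N1 and a second methyl group on N8. N7 bears the formal negative charge and N1 the formal positive charge. On the alkene, C5 bears the allyl group and C4 is an unsubstituted methylene end; the other double bond of the allyl group is drawn alike on both sides. As drawn, from left to right, this step is a 1,3-dipolar cycloaddition of an azimine to an alkene. Two bonds form, N8-C4 and N7-C5, while N8-N1 and C4-C5 each drop to a single bond. The product is a neutral five-membered ring of C5, N7, N1, N8 and C4, with the acetyl group on the nitrogen attached to the allyl-bearing carbon.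

The saddle point and the minima on both sides were optimised at B3LYP-D3(BJ)/def2-SVP in gas phase, and the transition state has the exo shape, with allyl as the reference group. Every other level discussed here is a single-point energy on those structures. Two questions are open. How high is the barrier, and how much energy separates the two sides? Unless something else is named, an energy here is an electronic energy at B3LYP-D3(BJ)/def2-SVP in the gas phase, and a barrier is counted from the separated molecules. The geometry's own level places the step at a 4.4 kcal/mol barrier in electronic energy above the separated molecules at B3LYP-D3(BJ)/def2-SVP in the gas phase. Across the whole step, the calculation has a reaction energy of -52.1 kcal/mol in electronic energy between the separate, relaxed molecules of the two sides at B3LYP-D3(BJ)/def2-SVP in the gas phase.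

How far do these numbers depend on the level? Keeping the same functional and changing the basis set gives a 10.5 kcal/mol barrier in electronic energy above the separated molecules at B3LYP-D3(BJ)/def2-TZVP//B3LYP-D3(BJ)/def2-SVP in the gas phase. Set against B3LYP-D3(BJ)/def2-SVP, B3LYP-D3(BJ)/def2-TZVP//B3LYP-D3(BJ)/def2-SVP raises the barrier, counted from the separated molecules, by 6.1 kcal/mol, both in electronic energy in the gas phase. The two sides of the step are then separated by a reaction energy of -41.9 kcal/mol in electronic energy between the separate, relaxed molecules of the two sides at B3LYP-D3(BJ)/def2-TZVP//B3LYP-D3(BJ)/def2-SVP in the gas phase.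

A second functional appears in two levels that differ in basis set. The first of the pair yields a 6.8 kcal/mol barrier in electronic energy above the separated molecules at M06-2X/6-31G(d)//B3LYP-D3(BJ)/def2-SVP in the gas phase. Set against B3LYP-D3(BJ)/def2-SVP, M06-2X/6-31G(d)//B3LYP-D3(BJ)/def2-SVP raises the barrier, counted from the separated molecules, by 2.4 kcal/mol, both in electronic energy in the gas phase. For the whole step, it has a reaction energy of -60.1 kcal/mol in electronic energy between the separate, relaxed molecules of the two sides at M06-2X/6-31G(d)//B3LYP-D3(BJ)/def2-SVP in the gas phase. The second of the pair yields a 9.3 kcal/mol barrier in electronic energy above the separated molecules at M06-2X/6-311+G(d,p)//B3LYP-D3(BJ)/def2-SVP in the gas phase. Set against B3LYP-D3(BJ)/def2-SVP, M06-2X/6-311+G(d,p)//B3LYP-D3(BJ)/def2-SVP raises the barrier, counted from the separated molecules, by 4.9 kcal/mol, both in electronic energy in the gas phase. Its value for the whole step is a reaction energy of -55.1 kcal/mol in electronic energy between the separate, relaxed molecules of the two sides at M06-2X/6-311+G(d,p)//B3LYP-D3(BJ)/def2-SVP in the gas phase.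

Two further levels remain, each with its own functional. For PBE0-D3(BJ)/def2-TZVP, the saddle point lies at an 8.6 kcal/mol barrier in electronic energy above the separated molecules at PBE0-D3(BJ)/def2-TZVP//B3LYP-D3(BJ)/def2-SVP in the gas phase. Set against B3LYP-D3(BJ)/def2-SVP, PBE0-D3(BJ)/def2-TZVP//B3LYP-D3(BJ)/def2-SVP raises the barrier, counted from the separated molecules, by 4.2 kcal/mol, both in electronic energy in the gas phase. The same structures also give a reaction energy of -51.5 kcal/mol in electronic energy between the separate, relaxed molecules of the two sides at PBE0-D3(BJ)/def2-TZVP//B3LYP-D3(BJ)/def2-SVP in the gas phase. The last level, ωB97M-V/def2-TZVP, assigns the step an 11.8 kcal/mol barrier in electronic energy above the separated molecules at ωB97M-V/def2-TZVP//B3LYP-D3(BJ)/def2-SVP in the gas phase and a reaction energy of -53.4 kcal/mol in electronic energy between the separate, relaxed molecules of the two sides at ωB97M-V/def2-TZVP//B3LYP-D3(BJ)/def2-SVP in the gas phase. Set against B3LYP-D3(BJ)/def2-SVP, ωB97M-V/def2-TZVP//B3LYP-D3(BJ)/def2-SVP raises the barrier, counted from the separated molecules, by 7.4 kcal/mol, both in electronic energy in the gas phase.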